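The question is how high the barrier of this step stands and how far that number differs from one level of theory to the next: `c1ccc(C[C:5]2=[CH:3][CH:2]=[CH:6][C@@H:1]2[SiH3:9])cc1>>c1ccc(C[C:5]2=[CH:1][C@@H:6]([SiH3:9])[CH:2]=[CH:3]2)cc1`.

In the reactant, C1 carries the silyl group and one hydrogen. Its two neighbours in the ring are C5, which carries the benzyl group, and C6, which carries one hydrogen. The ring has five carbon atoms. In the product the silyl group stands on C6, and C1 carries one hydrogen. Si9-C1 breaks and Si9-C6 forms. C1-C5 and C2-C3 each rise to a double bond, while C6-C2 and C3-C5 each drop to a single bond. As drawn, from left to right, this step is a [1,5]-sigmatropic shift of a silyl group around a cyclopentadiene ring.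

The saddle point and the minima on both sides were optimised at B3LYP-D3(BJ)/def2-SVP, in the gas phase, and every other level here is a single point on those geometries. Two questions are open. How high is the barrier at the geometry's own level, and what is the reaction energy there? What does each further level give for the same saddle point?

Unless something else is named, an energy here is an electronic energy at B3LYP-D3(BJ)/def2-SVP in the gas phase, and a barrier is counted from the reactant at its lowest located minimum. For the first question, the calculation gives a 14.6 kcal/mol barrier in electronic energy above the reactant at its lowest located minimum at B3LYP-D3(BJ)/def2-SVP in the gas phase. Beside it stands a reaction energy in electronic energy between the separate, relaxed molecules of the two sides at B3LYP-D3(BJ)/def2-SVP in the gas phase that comes to 0.7 kcal/mol.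

The second question starts with the density functional of the optimisation, taken with a different basis set. Here the step has a 14.7 kcal/mol barrier in electronic energy above the reactant at its lowest located minimum at B3LYP-D3(BJ)/6-31G(d)//B3LYP-D3(BJ)/def2-SVP in the gas phase. The two sides are separated by a reaction energy in electronic energy between the separate, relaxed molecules of the two sides at B3LYP-D3(BJ)/6-31G(d)//B3LYP-D3(BJ)/def2-SVP in the gas phase that comes to 0.5 kcal/mol. In electronic energy in the gas phase, the change from B3LYP-D3(BJ)/def2-SVP to B3LYP-D3(BJ)/6-31G(d)//B3LYP-D3(BJ)/def2-SVP moves the barrier, counted from the reactant at its lowest located minimum, by 0.2 kcal/mol, which counts as about the same.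

What comes with the third basis set of this density functional? The saddle point now has a 14.6 kcal/mol barrier in electronic energy above the reactant at its lowest located minimum at B3LYP-D3(BJ)/def2-TZVP//B3LYP-D3(BJ)/def2-SVP in the gas phase. With it goes a reaction energy in electronic energy between the separate, relaxed molecules of the two sides at B3LYP-D3(BJ)/def2-TZVP//B3LYP-D3(BJ)/def2-SVP in the gas phase that comes to 0.5 kcal/mol. In electronic energy in the gas phase, the change from B3LYP-D3(BJ)/def2-SVP to B3LYP-D3(BJ)/def2-TZVP//B3LYP-D3(BJ)/def2-SVP moves the barrier, counted from the reactant at its lowest located minimum, by 0.0 kcal/mol, which counts as about the same.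

Now a second density functional enters, in M06-2X/6-31G(d). On these geometries the step has a 12.5 kcal/mol barrier in electronic energy above the reactant at its lowest located minimum at M06-2X/6-31G(d)//B3LYP-D3(BJ)/def2-SVP in the gas phase. Beside it stands a reaction energy in electronic energy between the separate, relaxed molecules of the two sides at M06-2X/6-31G(d)//B3LYP-D3(BJ)/def2-SVP in the gas phase that comes to 0.5 kcal/mol. In electronic energy in the gas phase, the change from B3LYP-D3(BJ)/def2-SVP to M06-2X/6-31G(d)//B3LYP-D3(BJ)/def2-SVP lowers the barrier, counted from the reactant at its lowest located minimum, by 2.1 kcal/mol.

Two levels remain, and they share a third density functional with two different basis sets. What does the first of them give? The step has a 14.5 kcal/mol barrier in electronic energy above the reactant at its lowest located minimum at ωB97X-D/def2-SVP//B3LYP-D3(BJ)/def2-SVP in the gas phase. With it goes a reaction energy in electronic energy between the separate, relaxed molecules of the two sides at ωB97X-D/def2-SVP//B3LYP-D3(BJ)/def2-SVP in the gas phase that comes to 0.8 kcal/mol. In electronic energy in the gas phase, the change from B3LYP-D3(BJ)/def2-SVP to ωB97X-D/def2-SVP//B3LYP-D3(BJ)/def2-SVP moves the barrier, counted from the reactant at its lowest located minimum, by 0.1 kcal/mol, which counts as about the same.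

And the last level? Here the saddle point has a 15.1 kcal/mol barrier in electronic energy above the reactant at its lowest located minimum at ωB97X-D/6-311+G(d,p)//B3LYP-D3(BJ)/def2-SVP in the gas phase. Beside it stands a reaction energy in electronic energy between the separate, relaxed molecules of the two sides at ωB97X-D/6-311+G(d,p)//B3LYP-D3(BJ)/def2-SVP in the gas phase that comes to 0.8 kcal/mol. In electronic energy in the gas phase, the change from B3LYP-D3(BJ)/def2-SVP to ωB97X-D/6-311+G(d,p)//B3LYP-D3(BJ)/def2-SVP moves the barrier, counted from the reactant at its lowest located minimum, by 0.5 kcal/mol, which counts as about the same.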